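What can be read off the drawing before any energy is asked for? The reaction as drawn is `COC(=O)C[N+:4](=[CH2:2])[O-:1].FC(F)C[C:7]#[CH:8]>>COC(=O)C[N:4]1[CH2:2][C:7](CC(F)F)=[CH:8][O:1]1`. The nitrone is `[CH2:2]=[N+:4]([O-:1])CC(=O)OC` and its partner is `[CH:8]#[C:7]CC(F)F`, a terminal alkyne. C7 carries a methylene that ends in a difluoromethyl group, and C8 carries a hydrogen. Two bonds form, C2-C7 and O1-C8, and they close the five-membered ring of `COC(=O)C[N:4]1[CH2:2][C:7](CC(F)F)=[CH:8][O:1]1`, which holds O1, N4, C2, C7 and C8.

The one change stands on N4: the (methoxycarbonyl)methyl group of this nitrone is replaced by the ethyl group of `[CH2:2]=[N+:4]([O-:1])CC`. N4 takes part in neither forming bond, but it is bonded to both C2 and O1, the nitrone atoms that do.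

What should a change at N4 do to the barrier? The forecaster reasoned that the mildly electron-poor alkyne would draw mainly on the filled orbital of the nitrone. It expected the ester group to pull on the nitrone through one saturated carbon and to make the dipole less nucleophilic. It reasoned that the weakly donating ethyl group would leave the nitrone richer. The forecaster expected the effect to pass through a methylene and through N4 and to keep one direction. The forecaster concluded that the ethyl member would have the lower barrier, and it guessed a figure for the gap.

Unless the sentence names something else, read every energy as electronic energy at ωB97M-V/def2-TZVP on geometries from B3LYP-D3(BJ)/def2-SVP in the gas phase and every barrier as measured from the separated molecules. On the direction of the effect, the blind forecast that the ethyl member would have the lower barrier does not hold: the barrier in electronic energy above the separated molecules at ωB97M-V/def2-TZVP//B3LYP-D3(BJ)/def2-SVP in the gas phase for the ethyl member, 12.6 kcal/mol, is higher than that for the (methoxycarbonyl)methyl member, 10.9 kcal/mol. The blind forecast of 1.2 kcal/mol for the gap by which the ethyl member would lie below the other, both barriers taken in electronic energy above the separated molecules at ωB97M-V/def2-TZVP//B3LYP-D3(BJ)/def2-SVP in the gas phase, came out 2.9 kcal/mol too large. Stated as one difference between the members, the barrier in electronic energy above the separated molecules at ωB97M-V/def2-TZVP//B3LYP-D3(BJ)/def2-SVP in the gas phase of the (methoxycarbonyl)methyl member lies 1.7 kcal/mol below that of the ethyl member.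

A barrier alone leaves open how each transition state is built. By bond order is meant the Wiberg bond order in the IAO basis, at B3LYP-D3(BJ)/def2-SVP. The change sits on N4, and the ring atoms bonded to N4 are C2 and O1. The bonds to ask about are then C2-C7 and O1-C8. Has one of them come further than the other in either member? C2-C7 and O1-C8 are about equally far along at the transition state of the (methoxycarbonyl)methyl member, and at the transition state of the ethyl member, C2-C7 and O1-C8 are about equally far along.

Where on the path do these transition states stand? The transition state is early in both members. Do the members part in how far their bonds have come and in how evenly they change? The two members are about the same in the mean share of their change in bond order that the two forming bonds have made, the share of its change in bond order that C2-C7 has made, the share of its change in bond order that O1-C8 has made and the synchronicity, all at the transition state.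

And where does the step end, once the ring has closed? The reaction energy in electronic energy between the separate, relaxed molecules of the two sides at ωB97M-V/def2-TZVP//B3LYP-D3(BJ)/def2-SVP in the gas phase for the (methoxycarbonyl)methyl member, -54.7 kcal/mol, is lower than that for the ethyl member, -50.7 kcal/mol.

Does the order of the two barriers hang on the method? The barrier in electronic energy above the separated molecules at B3LYP-D3(BJ)/def2-SVP in the gas phase for the (methoxycarbonyl)methyl member, 3.6 kcal/mol, is lower than that for the ethyl member, 6.9 kcal/mol.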